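Picture what the forecaster had on the desk: the two drawn structures, the list of bonds that change, and nothing from the calculation itself. You have the same view for now. The reactant is `CC[C@H]1[CH2:4][N:6]1C`, a three-membered ring of two carbons and one nitrogen, with a methyl group on N6 and an ethyl group on the other ring carbon. The product is `CC[C@H]1[CH-:4][NH+:6]1C`. What happens between them? C4-H4 breaks and N6-H4 forms. C4 and N6 are ring neighbours and stay bonded, so the reacting atoms C4, H4 and N6 close a ring of three atoms at the transition state. In the drawn product N6 carries a formal positive charge and C4 a formal negative one.

How did the forecast run from there? The forecaster reasoned that the product, with its separated charges and no medium around it to steady them, should lie high above the reactant. It reasoned that the negative charge on C4 would have no neighbouring group to spread into. The forecaster thought that the bond from C4 to H4 should be costly to break, and that H4 would have to reach the lone pair of N6 at a very acute angle. From a costly product and an awkward transfer geometry it expected a very high barrier. It also expected a transition state that looks like the product. On the lengths, the forecaster pictured H4 roughly midway but somewhat closer to N6, and it expected the distance to C4 to be stretched well beyond a normal bond.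

Now let the calculation speak, geometry to begin with. You start from C4-H4 measuring 1.10 Å at the reactant end of the path. The saddle point shows lengths of 1.16 Å for N6-H4 and 1.41 Å for C4-H4 at the transition state, and it carries a single imaginary frequency of 1093i cm-1. Where does H4 end up? The path closes with N6-H4 measuring 1.02 Å at the product end of the path.

How far have the bonds changed at the saddle point? A word on the bookkeeping: charges are IAO charges and bond orders are Wiberg bond orders in the IAO basis. The calculation gives a bond order of 0.54 for N6-H4 at the transition state and a bond order of 0.36 for C4-H4. As an average, the two forming and breaking bonds have made 61% of their change in bond order on average. As for the course of the path, along the path the bonds change in one stage.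

And the charges? On the carbon the calculation gives a charge of -0.18 e on C4 at the reactant end of the path and then a charge of -0.38 e on C4 at the transition state.

Now you need energies, and a convention for them: what follows is electronic energy at B3LYP-D3(BJ)/def2-SVP in the gas phase wherever nothing else is named, with each barrier counted from the minimum at the reactant end of the path. How high is the climb? The calculation gives a 67.3 kcal/mol barrier in electronic energy above the minimum at the reactant end of the path at B3LYP-D3(BJ)/def2-SVP in the gas phase. The far side of the path is described by a reaction energy of 51.6 kcal/mol in electronic energy between the minima at the two ends of the path at B3LYP-D3(BJ)/def2-SVP in the gas phase.

That leaves the guesses, one at a time. On the height of the climb, the blind forecast of 78.0 kcal/mol for the barrier in electronic energy above the minimum at the reactant end of the path at B3LYP-D3(BJ)/def2-SVP in the gas phase came out 10.7 kcal/mol too high. On the look of the saddle point, the blind forecast that the transition state would be late holds: the transition state is late. For the forming bond, the blind forecast of 1.28 Å for N6-H4 at the transition state came out 0.12 Å too long, which counts as a hit. For the breaking bond, the forecast of 1.40 Å for C4-H4 came out 0.01 Å too short, which counts as a hit.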